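`C[N+:4](=[CH2:1])[N-:6]C(=O)C(F)(F)F.COC(=O)O[CH:9]=[CH2:5]`

The dipole carries a methyl group on N4 and a trifluoroacetyl group on N6, while C1 is a bare methylene end. The alkene bears a methoxycarbonyloxy group on C9, and C5 is its terminal methylene. The step as drawn is `C[N+:4](=[CH2:1])[N-:6]C(=O)C(F)(F)F.COC(=O)O[CH:9]=[CH2:5]>>COC(=O)O[C@H:9]1[N:6](C(=O)C(F)(F)F)[N:4](C)[CH2:1][CH2:5]1`. The step drawn here, read from left to right, is a 1,3-dipolar cycloaddition of an azomethine imine to an alkene. Two bonds form, C1-C5 and N6-C9. The drawn double bonds C1-N4 and C5-C9 each drop to a single bond. The product holds a five-membered ring with two adjacent nitrogen atoms.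

The forecaster reasoned that the trifluoroacetyl group on N6 would stabilise the dipole and make it less reactive as a nucleophile. It reasoned that the barrier should reflect a stabilised dipole meeting a mildly activated alkene. The forecaster reasoned that trading two pi bonds for two sigma bonds should release energy. It expected the lost delocalisation of the dipole to temper that gain.

How high this saddle point stands is a question with several correct answers, and the first one belongs to a stated convention. What follows is electronic energy at ωB97M-V/def2-TZVP on geometries from B3LYP-D3(BJ)/def2-SVP in the gas phase, with each barrier counted from the separated molecules, wherever nothing else is named. Under that convention the step has a 9.7 kcal/mol barrier above the separated molecules, in electronic energy at ωB97M-V/def2-TZVP//B3LYP-D3(BJ)/def2-SVP in the gas phase. The blind forecast of 17.0 kcal/mol for the barrier in electronic energy above the separated molecules at ωB97M-V/def2-TZVP//B3LYP-D3(BJ)/def2-SVP in the gas phase came out 7.3 kcal/mol too high.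

Next comes the question of where the count begins. From the other zero the step shows an 11.7 kcal/mol barrier above the complex of the two partners, in electronic energy at ωB97M-V/def2-TZVP//B3LYP-D3(BJ)/def2-SVP in the gas phase. Counted from the complex of the two partners the barrier in electronic energy at B3LYP-D3(BJ)/def2-SVP in the gas phase is 5.6 kcal/mol higher than counted from the separated molecules. One caution: in a basis of this size each partner borrows the other's basis functions once the two are close, which lowers the complex and the transition state by a few kcal/mol against the separated molecules (basis-set superposition).

The same geometries can be carried to other levels. Keeping the structures of the saddle point and of the minima on both sides as B3LYP-D3(BJ)/def2-SVP gave them, the barrier in electronic energy above the separated molecules in the gas phase is 2.1 kcal/mol at B3LYP-D3(BJ)/def2-SVP, 12.3 kcal/mol at B3LYP/6-31G(d), 11.3 kcal/mol at ωB97X-D/def2-TZVP and 9.7 kcal/mol at ωB97M-V/def2-TZVP. Two of these changes can also be stated as shifts. In electronic energy in the gas phase, the change from B3LYP-D3(BJ)/def2-SVP to B3LYP/6-31G(d)//B3LYP-D3(BJ)/def2-SVP raises the barrier, counted from the separated molecules, by 10.2 kcal/mol. Likewise, in electronic energy in the gas phase, the change from B3LYP-D3(BJ)/def2-SVP to ωB97X-D/def2-TZVP//B3LYP-D3(BJ)/def2-SVP raises the barrier, counted from the separated molecules, by 9.2 kcal/mol.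

The step has a reaction energy of -40.4 kcal/mol between the minima at the two ends of the path, in electronic energy at ωB97M-V/def2-TZVP//B3LYP-D3(BJ)/def2-SVP in the gas phase. The path shows a reaction energy of -36.4 kcal/mol between the minima at the two ends of the path, in electronic energy at B3LYP-D3(BJ)/def2-SVP in the gas phase. The calculation also finds a reaction energy of -48.5 kcal/mol between the separate, relaxed molecules of the two sides, in electronic energy at ωB97M-V/def2-TZVP//B3LYP-D3(BJ)/def2-SVP in the gas phase. The blind forecast of -32.0 kcal/mol for the reaction energy in electronic energy between the separate, relaxed molecules of the two sides at ωB97M-V/def2-TZVP//B3LYP-D3(BJ)/def2-SVP in the gas phase came out 16.5 kcal/mol too high.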